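Groups around the reacting atoms first, as drawn in `CC[C:9](=[O:2])/[C:3](CC#N)=[C:6](/C)[O:4][C:1](C)=O>>CC/[C:9]([O:2][C:1](C)=O)=[C:3](\CC#N)[C:6](C)=[O:4]`: an ethyl group on C9, a cyanomethyl group on C3, a methyl group on C6, and on C1 a methyl group and a doubly bonded oxygen. The step drawn here, read from left to right, is a 1,5-shift of an acyl group between the two oxygens of an enol ester of a 1,3-dicarbonyl compound.

Reading the reactant from its ethyl end: C9 is a ketone carbon, doubly bonded to O2 and singly bonded to C3. C3 stands in the middle of the chain. It holds the cyanomethyl group and is doubly bonded to C6. C6 holds its methyl group and O4, so O4 is the enol oxygen. O4 is singly bonded to C1, the carbonyl carbon of the acetyl group. The chain O2, C9, C3, C6, O4 has five atoms, with the acetyl group on one end and the bare ketone oxygen on the other.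

C1 is the atom that changes partner: O4-C1 breaks and O2-C1 forms. The other four changes run along the chain. C3-C6 drops to a single bond and C9-C3 rises to a double bond. O2-C9 drops to a single bond and C6-O4 rises to a double bond. The ethyl, cyanomethyl and methyl groups stay on their carbons throughout.

In the product, `CC/[C:9]([O:2][C:1](C)=O)=[C:3](\CC#N)[C:6](C)=[O:4]`, the acetyl group sits on O2 and C9 is the enol carbon. The compound is again an enol ester, now of the other carbonyl group: its ketone carbon C6 carries a methyl group, where the ketone carbon of the reactant carries an ethyl group.

The geometries come from B3LYP-D3(BJ)/def2-SVP; the barriers, electronic energies in the gas phase, count from the reactant at its lowest located minimum. From B3LYP-D3(BJ)/def2-SVP to ωB97M-V/def2-TZVP this step's barrier goes from 12.4 kcal/mol to 14.1 kcal/mol: by +1.7 kcal/mol. Over 160 steps of the class, computed alike, that change has a median of +1.8 kcal/mol; its middle eight tenths run from +1.0 kcal/mol to +2.9 kcal/mol: this step lies inside that span. Add the class's median to a barrier at B3LYP-D3(BJ)/def2-SVP: in eight of ten or more of these steps the sum lay within 1.1 kcal/mol of the barrier at ωB97M-V/def2-TZVP; on a next step of the class allow for as much. For this step too the sum came within the allowance: 14.2 kcal/mol, 0.1 kcal/mol from its barrier at ωB97M-V/def2-TZVP.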